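Look at the reactant, `CC(C)C[C:8]1=[CH:5][CH2:9][O:6][C:1](=O)[CH2:3]1`, and ask what sits on its labelled atoms. C8 carries the isobutyl group and stands in a double bond to C5. C5 carries one hydrogen, and its other neighbour is C9, a methylene group bonded to the ring oxygen O6. O6 belongs to the ester group: it is bonded to the carbonyl carbon C1, whose carbonyl oxygen bears no label. C1 is bonded to C3, a second methylene group, and C3 closes the circle back to C8. Count around and you have a ring of six atoms, a cyclic ester with one carbon-carbon double bond in the ring.

What comes out of it? The reaction as drawn is `CC(C)C[C:8]1=[CH:5][CH2:9][O:6][C:1](=O)[CH2:3]1>>CC(C)C[C:8]([CH:5]=[CH2:9])=[CH2:3].O=[C:1]=[O:6]`. On the right you find two molecules: the diene `[CH2:9]=[CH:5][C:8](=[CH2:3])CC(C)C` and carbon dioxide, `O=[C:1]=[O:6]`. Where does each atom end up? C1 and O6 join the carbonyl oxygen in carbon dioxide, while the four carbons C3, C8, C5 and C9 make up the chain of the diene, with the isobutyl group still on C8.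

Now, which bonds have to change? Two ring bonds break, the two that tie the future carbon dioxide to the rest: C3-C1 breaks, and C9-O6 breaks. C3-C8 rises to a double bond, and C5-C9 rises to a double bond. The old double bond gives way, as C8-C5 drops to a single bond. O6-C1 rises to a double bond, and that gives carbon dioxide its second double bond. Every one of these changes lies on the ring, and all of them belong to the same step.

Each number in a solvent rests on single points at the gas-phase geometries, in electronic energy at B3LYP-D3(BJ)/def2-SVP, and is set against the gas phase; the barrier is counted from the minimum at the reactant end of the path; up to 0.5 kcal/mol counts as about the same. For this step the calculation gives you a barrier of 38.7 kcal/mol in the gas phase. With the conductor-like model, acetonitrile lowers the barrier by 3.2 kcal/mol; toluene lowers it by 1.6 kcal/mol. With SMD, acetonitrile lowers the barrier by 2.4 kcal/mol; toluene lowers it by 1.0 kcal/mol. Between the conductor-like model and SMD the barrier differs most for acetonitrile: by 0.8 kcal/mol, SMD's being the higher. By charge is meant the IAO charge. The labelled atoms are C1, C3, C5, C8, C9 and O6, the ring atoms of the reactant as drawn; at them C3-C1 and C9-O6 break, C3-C8, C5-C9 and O6-C1 rise to double bonds, and C8-C5 drops to a single bond. At the transition state the labelled atoms bear 0.28 e more charge, signs aside, than at the reactant end of the path. In every 100 steps computed alike whose labelled atoms bear over 0.10 e more charge, signs aside, at the transition state, acetonitrile in the conductor-like model lowers the barrier in 64, raises it in 16 and leaves it about the same in 20: this step belongs to the 64 with the lower barrier; in SMD acetonitrile lowers this step's barrier.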